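Take the reactant, `COC(=O)C[C@:7]1(C)[CH2:4][C:6](=O)[N:2]1C`, and look at what hangs on its ring. The ring as drawn holds four atoms. Go round it and you meet N2, C6, C4 and C7. What sits on C7? A methyl group and a methylene link that leads to the methyl ester group. And on the neighbours of C7? C4 is a plain ring methylene, and N2 carries a methyl group. C6, between C4 and N2, is the carbonyl carbon.

Now write the step out in full: `COC(=O)C[C@:7]1(C)[CH2:4][C:6](=O)[N:2]1C>>COC(=O)C[C:7](C)=[CH2:4].C[N:2]=[C:6]=O`. The step drawn here, read from left to right, is a [2+2] cycloreversion of a beta-lactam to an alkene and an isocyanate. You can read the bond changes straight off the drawing. Two ring bonds must break, C4-C6 and C7-N2. C4-C7 rises to a double bond on one side, and N2-C6 rises to a double bond on the other.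

Where do the structures come from? The saddle point and the minima on both sides were optimised at B3LYP-D3(BJ)/def2-SVP, and every other level is a single point on those geometries. That gives you three questions to hold on to. What does each other level do to the barrier? How high is the barrier at each level? And what reaction energy does each level give? Unless the sentence names something else, read every energy as electronic energy at B3LYP-D3(BJ)/def2-SVP in the gas phase and every barrier as measured from the reactant at its lowest located minimum.

Take the shifts in an order the names suggest, one basis set and one functional after another. Stay with the same basis set to begin: with B3LYP-D3(BJ)/def2-SVP as the reference, B3LYP/def2-SVP//B3LYP-D3(BJ)/def2-SVP gives a barrier, counted from the reactant at its lowest located minimum, that is 1.1 kcal/mol higher, in electronic energy in the gas phase. Now change the basis set: with B3LYP-D3(BJ)/def2-SVP as the reference, B3LYP-D3(BJ)/6-31G(d)//B3LYP-D3(BJ)/def2-SVP gives a barrier, counted from the reactant at its lowest located minimum, that is 2.0 kcal/mol lower, in electronic energy in the gas phase. A new functional enters on that same basis set: with B3LYP-D3(BJ)/def2-SVP as the reference, M06-2X/6-31G(d)//B3LYP-D3(BJ)/def2-SVP gives a barrier, counted from the reactant at its lowest located minimum, that is 5.1 kcal/mol higher, in electronic energy in the gas phase. Keep that functional and change the basis set again: with B3LYP-D3(BJ)/def2-SVP as the reference, M06-2X/def2-TZVP//B3LYP-D3(BJ)/def2-SVP gives a barrier, counted from the reactant at its lowest located minimum, that is 3.0 kcal/mol higher, in electronic energy in the gas phase. The final level pairs another functional with the basis set of the reference: with B3LYP-D3(BJ)/def2-SVP as the reference, PBE0-D3(BJ)/def2-SVP//B3LYP-D3(BJ)/def2-SVP gives a barrier, counted from the reactant at its lowest located minimum, that is 6.9 kcal/mol higher, in electronic energy in the gas phase.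

So how high is the barrier itself? Keep the same order of levels in mind: level after level on the same structures (the saddle point and the minima on both sides, from B3LYP-D3(BJ)/def2-SVP), the barrier in electronic energy above the reactant at its lowest located minimum in the gas phase reads 52.2 kcal/mol at B3LYP-D3(BJ)/def2-SVP, 53.3 kcal/mol at B3LYP/def2-SVP, 50.2 kcal/mol at B3LYP-D3(BJ)/6-31G(d), 57.3 kcal/mol at M06-2X/6-31G(d), 55.2 kcal/mol at M06-2X/def2-TZVP and 59.1 kcal/mol at PBE0-D3(BJ)/def2-SVP.

What about the two ends of the step, the beta-lactam on one side and `C=C(C)CC(=O)OC` with `CN=C=O` on the other? Start from the reference, where the calculation gives a 21.8 kcal/mol reaction energy in electronic energy between the separate, relaxed molecules of the two sides at B3LYP-D3(BJ)/def2-SVP in the gas phase. Beside it you can set a 13.9 kcal/mol reaction energy in electronic energy between the separate, relaxed molecules of the two sides at B3LYP/def2-SVP//B3LYP-D3(BJ)/def2-SVP in the gas phase and a 21.8 kcal/mol reaction energy in electronic energy between the separate, relaxed molecules of the two sides at B3LYP-D3(BJ)/6-31G(d)//B3LYP-D3(BJ)/def2-SVP in the gas phase. Next come a 25.1 kcal/mol reaction energy in electronic energy between the separate, relaxed molecules of the two sides at M06-2X/6-31G(d)//B3LYP-D3(BJ)/def2-SVP in the gas phase and an 18.1 kcal/mol reaction energy in electronic energy between the separate, relaxed molecules of the two sides at M06-2X/def2-TZVP//B3LYP-D3(BJ)/def2-SVP in the gas phase. The series closes with a 30.1 kcal/mol reaction energy in electronic energy between the separate, relaxed molecules of the two sides at PBE0-D3(BJ)/def2-SVP//B3LYP-D3(BJ)/def2-SVP in the gas phase.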